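Which bonds have to be made and broken in the step `C1C[C:7](=[O+:1][O-:6])C1.Fc1ccccc1C[OH:8]>>Fc1ccccc1C[O:8][C:7]1([O:1][OH:6])CCC1`, and what stands at the reacting atoms on each side?

As drawn, from left to right, this step is an addition of the O-H bond of a single water or alcohol molecule across a carbonyl oxide, computed in the gas phase.

The bonds to make are C7-O8 and O6-H8, and the bond to break is O8-H8. H8 passes from O8 to O6. C7-O1, drawn double on the left, drops to a single bond on the right.

The left side holds two molecules. One is the carbonyl oxide of cyclobutanone: a four-membered carbon ring in which three methylene groups join the carbon that carries the carbonyl oxide unit. That carbon is C7, doubly bonded to O1. O1 has a formal positive charge and a single bond to O6, the terminal oxygen, which has a formal negative charge. The other molecule is a fluorinated benzyl alcohol, a benzene ring with a fluorine atom on one ring carbon and, on the neighbouring ring carbon, a methylene group that bears the hydroxyl group O8-H8.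

The right side holds one uncharged molecule, a hydroperoxide. C7 is bonded there to four heavy atoms: O8, O1 and its two ring methylene neighbours. O8 is now an ether oxygen that links C7 to the benzylic methylene group. O1 and O6 make up the hydroperoxide group on C7, with O6 at its end. The formal charges drawn on O1 and O6 on the left have no counterpart on the right.

The energies are electronic, in the gas phase; reaction energies are differences between the separate, relaxed molecules of the two sides; the geometries come from B3LYP-D3(BJ)/def2-SVP and stay the same at both levels.

From M06-2X/def2-TZVP to ωB97M-V/def2-TZVP this step's reaction energy goes from -52.5 kcal/mol to -51.7 kcal/mol; the shift is +0.8 kcal/mol.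

Within the class, over 124 counted steps, the same change of level shifts the reaction energy by +1.6 kcal/mol in the median, by +0.6 kcal/mol to +2.2 kcal/mol in eight of ten; not among those counted, this step lies inside that span.

Given a further step of the class, the class's rule gives that step's reaction energy at ωB97M-V/def2-TZVP as the one at M06-2X/def2-TZVP plus 1.6 kcal/mol, give or take 1.0 kcal/mol, that span's farthest reach from its median; such a margin covers the move from one level to the other and says nothing of the error left at the second; a margin of more than half the median (1.0 kcal/mol on 1.6 kcal/mol) leaves the sign of the shift settled in eight cases of ten and its size open between +0.6 kcal/mol and +2.2 kcal/mol: what carries over is which way, not how far.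

This step by the rule: -52.5 kcal/mol plus 1.6 kcal/mol comes to -50.9 kcal/mol; the calculation at ωB97M-V/def2-TZVP has -51.7 kcal/mol, 0.8 kcal/mol away, inside the margin; without the median shift the gap is the same, 0.8 kcal/mol.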